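`O=[N+]([O-])c1ccc([C:1]([O:7][CH2:6][CH:8]=[CH2:4])=[CH2:5])cc1`

Notes to self on one saddle point and its many barriers. Reading the structures first: C1 carries O7, the methylene end C5 and a phenyl ring with a nitro group para to C1. O7 leads on to the allyl chain C6, C8, C4, which carries only hydrogens.

The step as drawn: `O=[N+]([O-])c1ccc([C:1]([O:7][CH2:6][CH:8]=[CH2:4])=[CH2:5])cc1>>O=[N+]([O-])c1ccc([C:1](=[O:7])[CH2:5][CH2:4][CH:8]=[CH2:6])cc1`

As drawn, from left to right, this step is a Claisen-type [3,3]-sigmatropic rearrangement of an allyl vinyl or allyl aryl ether, sulfide or amine.

The drawing says C5-C4 forms and O7-C6 breaks. In the same step C1-O7 rises to a double bond and C5-C1 drops to a single bond. C6-C8 gains double-bond character and C8-C4 drops to a single bond.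

The forecaster pictured the carbon-oxygen bond at C6 as substantially broken at the transition state and the new carbon-carbon bond as only partly formed. It reasoned that O7 and C1 would carry a partial negative charge (mistakenly in the case of C1, since an enolate-like unit holds that charge at its ends, here O7 and C5) and the allyl fragment a partial positive one. The forecaster argued that the aryl group with its nitro substituent would stabilise that negative charge and lower the barrier somewhat. The unsubstituted allyl fragment should give no extra help. The forecaster expected a barrier somewhat below that of the bare ether. For the whole step it reasoned that trading a carbon-oxygen single bond and a carbon-carbon double bond for a carbon-oxygen double bond and a carbon-carbon single bond would release plenty of energy. It expected conjugation in the new aryl ketone to add to this.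

Now the bookkeeping: energies are given in electronic energy at ωB97M-V/def2-TZVP//B3LYP-D3(BJ)/def2-SVP in the gas phase and a barrier is counted from the reactant at its lowest located minimum, unless something else is named. The saddle point is a chair, with the six reacting atoms forming a ring. The calculation finds a 29.4 kcal/mol barrier in electronic energy above the reactant at its lowest located minimum at ωB97M-V/def2-TZVP//B3LYP-D3(BJ)/def2-SVP in the gas phase.

The blind forecast of 27.0 kcal/mol for the barrier in electronic energy above the reactant at its lowest located minimum at ωB97M-V/def2-TZVP//B3LYP-D3(BJ)/def2-SVP in the gas phase turned out 2.4 kcal/mol too low.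

The path also has a starting point of its own, and from there the same saddle point carries a 27.0 kcal/mol barrier in electronic energy above the minimum at the reactant end of the path at ωB97M-V/def2-TZVP//B3LYP-D3(BJ)/def2-SVP in the gas phase.

Next comes the level. Keeping the structures of the saddle point and of the minima on both sides as B3LYP-D3(BJ)/def2-SVP gave them, the barrier in electronic energy above the reactant at its lowest located minimum in the gas phase is 24.2 kcal/mol at B3LYP-D3(BJ)/def2-SVP, 22.2 kcal/mol at B3LYP-D3(BJ)/6-31G(d), 30.3 kcal/mol at ωB97X-D/def2-SVP and 29.4 kcal/mol at ωB97M-V/def2-TZVP. Each swap can also be read as a shift against the geometry's own level. For the first, from B3LYP-D3(BJ)/def2-SVP to B3LYP-D3(BJ)/6-31G(d)//B3LYP-D3(BJ)/def2-SVP the barrier, counted from the reactant at its lowest located minimum, falls by 2.0 kcal/mol; both barriers are in electronic energy in the gas phase. For the second, from B3LYP-D3(BJ)/def2-SVP to ωB97X-D/def2-SVP//B3LYP-D3(BJ)/def2-SVP the barrier, counted from the reactant at its lowest located minimum, rises by 6.1 kcal/mol; both barriers are in electronic energy in the gas phase.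

Last, where the step leads. The path ends with a -21.4 kcal/mol reaction energy in electronic energy between the minima at the two ends of the path at ωB97M-V/def2-TZVP//B3LYP-D3(BJ)/def2-SVP in the gas phase. The geometry's level has a -21.0 kcal/mol reaction energy in electronic energy between the minima at the two ends of the path at B3LYP-D3(BJ)/def2-SVP in the gas phase. The step also carries a -19.7 kcal/mol reaction energy in electronic energy between the reactant and the product, each at its lowest located minimum at ωB97M-V/def2-TZVP//B3LYP-D3(BJ)/def2-SVP in the gas phase. The blind forecast of -21.0 kcal/mol for the reaction energy in electronic energy between the reactant and the product, each at its lowest located minimum at ωB97M-V/def2-TZVP//B3LYP-D3(BJ)/def2-SVP in the gas phase turned out 1.3 kcal/mol too low, which counts as a hit.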